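Student: When someone quotes the barrier for this cycloaddition, which number do they mean?

Tutor: Look at the two molecules before any number. In `C[C:3](C)=[N+:2]=[N-:7]` the carbon C3 bears two methyl groups and is joined to N2, which is joined to the terminal N7. In `CS(=O)(=O)/[CH:9]=[CH:8]/C` the alkene carbon C9 bears the methylsulfonyl group, and C8 bears a methyl group. In the product `CS(=O)(=O)[C@@H:9]1[C:3](C)(C)[N:2]=[N:7][C@H:8]1C` C3-C9 forms and N7-C8 forms, so a five-membered ring closes.

From the structures alone, the forecaster reasoned that the diazo carbon is the nucleophilic end of its molecule. It reasoned that the sulfonyl group would make C8 the natural partner of that carbon. The forecaster judged the drawn sense of addition to be the mismatched one, and it thought that the two methyl groups on C3 next to the sulfonyl group would add a further penalty. It therefore expected a barrier above that of the matched sense. For the reaction energy, the forecaster argued that trading a pi bond and the diazo system for two sigma bonds should release much energy, and it expected the packed ring carbons to take back some of that.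

Now the convention: what follows is electronic energy at ωB97M-V/def2-TZVP on geometries from B3LYP-D3(BJ)/def2-SVP in the gas phase wherever nothing else is named, with each barrier counted from the separated molecules. For this saddle point the calculation finds a barrier of 5.5 kcal/mol in electronic energy above the separated molecules at ωB97M-V/def2-TZVP//B3LYP-D3(BJ)/def2-SVP in the gas phase. On that height, the blind forecast of 17.0 kcal/mol for the barrier in electronic energy above the separated molecules at ωB97M-V/def2-TZVP//B3LYP-D3(BJ)/def2-SVP in the gas phase came out 11.5 kcal/mol too high. Across the whole step there is a reaction energy of -43.4 kcal/mol in electronic energy between the separate, relaxed molecules of the two sides at ωB97M-V/def2-TZVP//B3LYP-D3(BJ)/def2-SVP in the gas phase. The blind forecast of -37.0 kcal/mol for the reaction energy in electronic energy between the separate, relaxed molecules of the two sides at ωB97M-V/def2-TZVP//B3LYP-D3(BJ)/def2-SVP in the gas phase came out 6.4 kcal/mol too high.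

The starting point of the count comes next. The two partners form a complex on their approach, and from there the same saddle point stands at a barrier of 13.3 kcal/mol in electronic energy above the complex of the two partners at ωB97M-V/def2-TZVP//B3LYP-D3(BJ)/def2-SVP in the gas phase. At the level of the geometries, counted from the complex of the two partners the barrier in electronic energy at B3LYP-D3(BJ)/def2-SVP in the gas phase is 13.1 kcal/mol higher than counted from the separated molecules. One caution: in a basis of this size each partner borrows the other's basis functions once the two are close, which lowers the complex and the transition state by a few kcal/mol against the separated molecules (basis-set superposition).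

Last, keep the geometries and change the level: on the geometries optimised at B3LYP-D3(BJ)/def2-SVP, the saddle point's and those of the minima on both sides, the barrier in electronic energy above the separated molecules in the gas phase comes to -0.8 kcal/mol at B3LYP-D3(BJ)/def2-SVP, 12.0 kcal/mol at B3LYP/6-31G(d), 0.6 kcal/mol at B3LYP-D3(BJ)/6-31G(d), 4.0 kcal/mol at PBE0-D3(BJ)/def2-TZVP and 5.5 kcal/mol at ωB97M-V/def2-TZVP. Read as a shift, going from B3LYP-D3(BJ)/def2-SVP to B3LYP/6-31G(d)//B3LYP-D3(BJ)/def2-SVP, in electronic energy in the gas phase, raises the barrier, counted from the separated molecules, by 12.8 kcal/mol. With the same basis in its other variant, going from B3LYP-D3(BJ)/def2-SVP to B3LYP-D3(BJ)/6-31G(d)//B3LYP-D3(BJ)/def2-SVP, in electronic energy in the gas phase, raises the barrier, counted from the separated molecules, by 1.4 kcal/mol. For the remaining functional with a shift of its own, going from B3LYP-D3(BJ)/def2-SVP to PBE0-D3(BJ)/def2-TZVP//B3LYP-D3(BJ)/def2-SVP, in electronic energy in the gas phase, raises the barrier, counted from the separated molecules, by 4.8 kcal/mol.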